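Trust nothing yet but the drawing. In `C/[N+:4]([O-:7])=[CH:3]/C#N`, C3 carries a cyano group and one hydrogen and is double-bonded to N4; N4 carries a methyl group and the formal positive charge, and O7, bonded to N4, carries the formal negative charge. In `C[C:5](C)=[N:6]C(F)(F)F`, C5 carries two methyl groups and is double-bonded to N6, and N6 carries the trifluoromethyl group. The reaction as drawn is `C/[N+:4]([O-:7])=[CH:3]/C#N.C[C:5](C)=[N:6]C(F)(F)F>>C[N:4]1[O:7][N:6](C(F)(F)F)[C:5](C)(C)[C@@H:3]1C#N`.

The step drawn here, read from left to right, is a 1,3-dipolar cycloaddition of a nitrone to an imine. This way round is one of two ways in which these two partners could add; calculation alone does not settle which way such partners take in an experiment.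

The product, `C[N:4]1[O:7][N:6](C(F)(F)F)[C:5](C)(C)[C@@H:3]1C#N`, holds a ring of five atoms. Walking round it from N4, one meets O7, N6, C5 and C3. Two bonds form: C3-C5 and O7-N6. In the drawing, C3-N4 drops to a single bond, and so does C5-N6. The transition state on this path is endo: the trifluoromethyl group on N6 points to the side of N4.

The drawing stops there, and everything else needs numbers. The terms come before any of them. Here the level is B3LYP-D3(BJ)/def2-SVP in the gas phase, energies are told in electronic energy and a barrier is measured from the complex of the two partners, save where something else is named. Charges are IAO charges and bond orders are Wiberg bond orders in the IAO basis.

Where on the way does the transition state lie? The transition state is reached at 56% of the stretch of the path in which the bonds change. And what do the atom pairs C3-C5 and O7-N6 show at that point? 56% of the way along the stretch of the path in which the bonds change, the electronic energy at B3LYP-D3(BJ)/def2-SVP in the gas phase lies 39.6 kcal/mol above the complex of the two partners; C3-C5 measures 1.81 Å (bond order 0.64), O7-N6 measures 2.12 Å (0.36). How high is that top? The calculation gives a 39.6 kcal/mol barrier at B3LYP-D3(BJ)/def2-SVP in the gas phase, in electronic energy, above the complex of the two partners. A sceptic asks for a second level beside it, and there the climb comes out as a 42.2 kcal/mol barrier at ωB97M-V/def2-TZVP//B3LYP-D3(BJ)/def2-SVP in the gas phase, in electronic energy, above the complex of the two partners.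

One number for the two new bonds is worth checking too: is this transition state early, central or late? At the transition state the two forming bonds stand, on average, at 54% of their change in bond order; under 40% counts as early and over 60% as late, so it is central; the per cent of the stretch measures something else, the place on the way. But an average can hide a gap between C3-C5 and O7-N6, so which of them has come further? C3-C5 is further along than O7-N6 at the transition state. Do the two bonds change together, or one after the other? Along the path C3-C5 changes before O7-N6. By how much of the stretch are they apart? C3-C5 has made half of its change by 45% of the stretch of the path in which the bonds change, and O7-N6 has made half of its change by 67% of that stretch. The path has a single stage.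

The atoms O7 and N6 deserve one more look, beside C3 and C5. Where do the two pairs stand at the last point of the stretch? 99% of the way along the stretch of the path in which the bonds change, the electronic energy at B3LYP-D3(BJ)/def2-SVP in the gas phase lies 32.6 kcal/mol above the complex of the two partners; C3-C5 measures 1.59 Å (bond order 0.90), O7-N6 measures 1.57 Å (0.84).

From the point at 99% of that stretch the energy has 3.8 kcal/mol yet to fall to the minimum at the product end of the path. The step as a whole carries a 28.8 kcal/mol reaction energy at B3LYP-D3(BJ)/def2-SVP in the gas phase, in electronic energy, between the minima at the two ends of the path.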